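In the reactant `[CH2:6]=[N+:9]([CH-:5]/[CH:7]=[CH:3]/C)c1ccc([N+](=O)[O-])cc1` a chain of five atoms runs C3, C7, C5, N9, C6. A methyl group sits on C3, and a double bond joins C3 to C7. C5 carries one hydrogen atom and the formal negative charge. N9 carries the formal positive charge and a phenyl ring, and that ring bears a nitro group para to N9. C6 is a methylene end, joined to N9 by a double bond. The two ends of the chain differ: C3 bears the methyl group, C6 bears two hydrogen atoms, and the nitrogen atom with the aryl group stands next to C6.

The step as drawn is `C/[CH:3]=[CH:7]/[CH-:5][N+:9](c1ccc([N+](=O)[O-])cc1)=[CH2:6]>>C[C@@H:3]1[CH2:6][N:9](c2ccc([N+](=O)[O-])cc2)[CH:5]=[CH:7]1`. Its one new bond is C6-C3, which joins the two ends of the chain, so a ring closes. C5-C7 rises to a double bond, C3-C7 drops to a single bond, and N9-C6 drops to a single bond. The formal charges on C5 and N9 are gone in the product `C[C@H:3]1[CH:7]=[CH:5][N:9](c2ccc([N+](=O)[O-])cc2)[CH2:6]1`, where N9 keeps its aryl group and C3 keeps its methyl group beside one hydrogen atom. That product holds a five-membered ring with one nitrogen atom and one carbon-carbon double bond. As drawn, from left to right, this step is a 1,5-electrocyclisation of a C-vinyl azomethine ylide.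

By bond order is meant the Wiberg bond order in the IAO basis, by charge the IAO charge. C6-C3 is the one bond drawn as forming, so its length and bond order are the measures to read along the path. The setting, unless another is named: electronic energy, B3LYP-D3(BJ)/def2-SVP, the gas phase, with a barrier measured from the minimum at the reactant end of the path. The path runs in one stage. The atoms to look at are C6 and C3, the two ends of the chain. 25% into the stretch of the path in which the bonds change, the electronic energy at B3LYP-D3(BJ)/def2-SVP in the gas phase stands at 6.3 kcal/mol above the minimum at the reactant end of the path; C6-C3 is 2.75 Å long (bond order 0.27). How high is the barrier? The calculation gives a 7.6 kcal/mol barrier in electronic energy above the minimum at the reactant end of the path at B3LYP-D3(BJ)/def2-SVP in the gas phase. Beside it stands a 7.5 kcal/mol barrier in electronic energy above the minimum at the reactant end of the path at ωB97M-V/def2-TZVP//B3LYP-D3(BJ)/def2-SVP in the gas phase. Where on the path does the transition state lie? The transition state lies at 42% of the stretch of the path in which the bonds change. How far has the bond change come at the transition state? Judged by how far the bond change has come at the transition state, 29% (under 40% early, over 60% late), the transition state is early; the per cent of the stretch says where it lies on the way, which is another measure. Where is C6-C3 half changed? C6-C3 is half changed at 56% of the stretch of the path in which the bonds change. The atoms to look at are again C6 and C3, now in the ring being closed. 76% into the stretch of the path in which the bonds change, the electronic energy at B3LYP-D3(BJ)/def2-SVP in the gas phase stands at 4.1 kcal/mol below the minimum at the reactant end of the path; C6-C3 is 2.05 Å long (bond order 0.81). At 76% of that stretch the path is not yet at its end: the energy there lies 42.7 kcal/mol above the minimum at the product end of the path. The step has a reaction energy of -46.8 kcal/mol in electronic energy between the minima at the two ends of the path at B3LYP-D3(BJ)/def2-SVP in the gas phase.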